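`COc1ccc([C:7]2=[CH:8][C@H:3](C)[O:2]2)cc1>>COc1ccc([C:7](/[CH:8]=[CH:3]/C)=[O:2])cc1`

`CN(C)C(=O)[C:7]1=[CH:8][C@@H:3](C)[O:2]1>>CN(C)C(=O)[C:7](/[CH:8]=[CH:3]/C)=[O:2]`

The pair shown is made of two reactions of a single class: from left to right as drawn, a four-electron ring opening of a 2H-oxete each time.

Both reactions start from the same four-membered ring of one oxygen and three carbons, with one double bond in the ring and a methyl group on its saturated carbon. By label, O2 is bonded to C3 and to C7, C3 bears the methyl group, and C7 is double-bonded to C8. On the right-hand side of both reactions the ring is gone and an open chain stands in its place: O2 is a carbonyl oxygen on C7, and the chain ends in the methyl group. The O2-C3 bond breaks. O2-C7 rises to a double bond, C8-C3 rises to a double bond, and C7-C8 drops to a single bond. The one group that is changed stands on C7, an atom whose bonds change, on both sides of each reaction. In the 4-methoxyphenyl member it is a 4-methoxyphenyl group, attached through a ring carbon; in the dimethylcarbamoyl member it is a dimethylcarbamoyl group, attached through its carbonyl carbon. On the right-hand side of the dimethylcarbamoyl member, that carbonyl carbon is bonded to the carbonyl carbon C7.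

Neither the kind of energy nor the medium changes: each number is an electronic reaction energy in the gas phase; the four numbers rest on the structures optimised at B3LYP-D3(BJ)/def2-SVP; a reaction energy is, for both members, the difference between the reactant and the product, each at its lowest located minimum, left-hand side subtracted from right-hand side; a difference of 1.0 kcal/mol or less is too close to call; above that, the lower reaction energy is the more negative or less positive one. Taken at M06-2X/def2-TZVP, the reaction energy is -22.9 kcal/mol in the 4-methoxyphenyl member's case and -24.2 kcal/mol in the dimethylcarbamoyl member's: a difference of 1.3 kcal/mol, and the dimethylcarbamoyl member lies lower. At ωB97M-V/def2-TZVP, -23.4 kcal/mol is computed as the reaction energy of the 4-methoxyphenyl member, -24.3 kcal/mol as that of the dimethylcarbamoyl member; neither is named as the lower, since 0.9 kcal/mol is too close to call. On paper, the dimethylcarbamoyl member's reaction forwards and the 4-methoxyphenyl member's backwards add up to an exchange, whose energy is the dimethylcarbamoyl member's reaction energy less the 4-methoxyphenyl member's. On going from M06-2X/def2-TZVP to ωB97M-V/def2-TZVP the reaction energy of the 4-methoxyphenyl member shifts by -0.5 kcal/mol, the one of the dimethylcarbamoyl member by -0.1 kcal/mol; the difference between the two changes by 0.4 kcal/mol, from -1.3 kcal/mol to -0.9 kcal/mol. For this class the count runs over 368 pairs, which draw on 264 reactions: by size, reaction energies shift by 0.3 kcal/mol in the median and differences change by 0.4 kcal/mol; eight in ten differences change by no more than 0.8 kcal/mol; a lower member is named at M06-2X/def2-TZVP in 296 pairs; at ωB97M-V/def2-TZVP that member stays lower in 280, gives way in none, and the call is too close in 16; this pair was itself counted. In the case of one more pair from this class, estimate the difference at ωB97M-V/def2-TZVP by the one at M06-2X/def2-TZVP; eight times out of ten the two lie within 0.8 kcal/mol; the lower member stays the lower in 280 of 296 pairs that can be ranked; for a single reaction energy the median shift, 0.3 kcal/mol, is not above the 0.4 kcal/mol by which a difference changes; the counts compare one setting with the other and give no verdict on either level. Carried over unchanged, this pair's difference would be off by 0.4 kcal/mol, within the 0.8 kcal/mol allowed; the ranking that can be given at M06-2X/def2-TZVP, with the dimethylcarbamoyl member lower, is too close to call at ωB97M-V/def2-TZVP.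

How often such an estimate holds was counted on some computed cases of the class; for further cases it may hold less often.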